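I start at the reactant end, with every bond still as drawn. One partner is `C[C:2](C)=[CH2:6]`. Its carbon-carbon double bond is C2-C6. C2 carries two methyl groups, C6 is a methylene end. The other partner is `[H]/N=N/[CH2:5][CH3:1]`. Here C5 sits next to the nitrogen-nitrogen double bond and holds H5. Its neighbour C1 is the methyl carbon and holds H1.

Now the product side: `[H]/N=N/[CH:5]=[CH2:1]` and `C[CH:2](C)[CH3:6]`. I read off the changes. H5 leaves C5 and goes to C2. H1 leaves C1 and goes to C6. In labels: H5-C5 breaks, and H1-C1 breaks. C2-H5 forms, and C6-H1 forms. C5-C1 rises to a double bond. C2-C6 drops to a single bond. Two hydrogens move across, from one pair of neighbouring carbons to another.

I count the reacting atoms: C5, H5, C2, C6, H1, C1. They close a ring of six atoms at the transition state.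

What is open? How does the path run? Where on it does the transition state lie? Which of the bond changes has come further there? How high is the barrier?

I fix the conventions and then walk. On the bonds, the charges are IAO charges and the bond orders are of Wiberg's kind, in the IAO basis. On the energies, energies are given in electronic energy at B3LYP-D3(BJ)/def2-SVP in the gas phase, unless something else is named, and a barrier is counted from the complex of the two partners.

The shape of the path is the thing to settle now: the path runs in one stage.

I take a point near the start of the stretch. I look at the two gaps between the partners and at the two old bonds to hydrogen. In the calculation, 3% into the stretch of the path in which the bonds change, the electronic energy at B3LYP-D3(BJ)/def2-SVP in the gas phase stands at 18.4 kcal/mol above the complex of the two partners; C2-H5 is 1.89 Å long (bond order 0.05), C6-H1 is 1.93 Å long (0.05), H5-C5 is 1.09 Å long (0.87), H1-C1 is 1.09 Å long (0.91).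

Next I want the top. Where is it? As computed, the transition state comes at 47% of the stretch of the path in which the bonds change. For its character, judged by how far the bond changes have come, the transition state is central.

I step to a point close by and look at the same four bonds again. There, 49% into the stretch of the path in which the bonds change, the electronic energy at B3LYP-D3(BJ)/def2-SVP in the gas phase stands at 45.6 kcal/mol above the complex of the two partners; C2-H5 is 1.25 Å long (bond order 0.58), C6-H1 is 1.44 Å long (0.44), H5-C5 is 1.49 Å long (0.33), H1-C1 is 1.32 Å long (0.52).

Are the two hydrogens equally far across at the top? For the two new bonds, at the transition state, C6-H1 is less advanced than C2-H5. For the two old bonds, H5-C5 is further along than H1-C1 at the transition state.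

I can also ask where each bond passes the midpoint of its own change. On the H5 side, H5-C5 reaches half of its change at 44% of the stretch of the path in which the bonds change, and C2-H5 reaches half of its change at 45% of that stretch. On the H1 side, H1-C1 reaches half of its change at 50% of that stretch, and C6-H1 reaches half of its change at 50% of that stretch.

Last question: the height. The path's own level gives a barrier in electronic energy above the complex of the two partners at B3LYP-D3(BJ)/def2-SVP in the gas phase that comes to 45.8 kcal/mol. A second energy on the same geometry yields a barrier in electronic energy above the complex of the two partners at ωB97M-V/def2-TZVP//B3LYP-D3(BJ)/def2-SVP in the gas phase that comes to 54.7 kcal/mol.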